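How much does it cost the radical carbon of an aryl ring to reach the allyl group beside it? Let us put the step on the board: `c1(c(ccc(c1)COc1cc([c:8]c(OC[CH:9]=[CH2:3])c1)OC(C)=O)Cl)Cl>>CC(Oc1cc(OCc2cc(c(cc2)Cl)Cl)cc2[c:8]1[C@@H:9]([CH2:3])CO2)=O`. The step is an attack of an aryl radical on an allyl group that closes a five-membered ring.

Reading the two sides, we find one new bond, C9-C8, joining the ring carbon that carries the radical to the inner carbon of the allyl double bond. C3-C9 falls to a single bond, and in the product the radical sits on the methylene carbon C3. The ring neighbours of C8 carry the acetate oxygen on one side and the allyl ether oxygen on the other, and the ring carbon opposite C8 bears the dichlorobenzyl ether. In the product the ether oxygen belongs to a new five-membered ring fused to the original one.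

How far apart do C9 and C8 stand at the transition state? And how much has the double bond stretched there? We read C9-C8 measuring 2.33 Å in the transition state, alongside C3-C9 measuring 1.34 Å at the transition state. For comparison, the allyl double bond shows C3-C9 at 1.32 Å at the start of the path. On the other side of the step we see C9-C8 measuring 1.51 Å at the product end of the path and C3-C9 measuring 1.48 Å in the path's last minimum.

Now the energies. For these, the measure is gas-phase free energy (low modes treated after Grimme, at 298 K and 1 atm), from the minimum on the reactant side. Geometries and energies rest on a neural network potential named OrbMol v2. How high is the climb? The computation finds a 3.9 kcal/mol barrier. And where does the step finish? It carries a reaction energy of -33.8 kcal/mol between the minima at either end. The barrier rests on one starting conformer. The potential approximates ωB97M-V in def2-TZVPD.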